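The step starts from a ring of four carbons, and the reaction as drawn is `C[S@@:2](=[O:7])[C@@:1]1(Cc2ccccc2)CC[CH2:6]1>>C[S:2][OH:7].c1ccc(C[C:1]2=[CH:6]CC2)cc1`. C1 carries a benzyl group and the sulfur S2, which bears a methyl group and the oxygen O7. Next to C1 in the ring stands C6, a methylene carbon, and H6 is one of its two hydrogens.

What has to change between the two sides? C1-S2 breaks and H6-C6 breaks. The new bond H6-O7 forms on the oxygen of S2. C6-C1 rises to a double bond, and S2-O7 drops to a single bond. The ring of the hydrocarbon product still counts four carbons, and the sulfur departs with its methyl group, its oxygen and H6 as a separate molecule. The step drawn here, read from left to right, is a sulfoxide syn elimination.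

On which geometries does the energy of this step rest? The saddle point was optimised at B3LYP-D3(BJ)/def2-SVP, as were the minima on both sides, and each further level below is a single point on those geometries. Unless something else is named, barriers are counted from the reactant at its lowest located minimum and given in electronic energy, in the gas phase, at B3LYP-D3(BJ)/def2-SVP. How high is the step at the geometry's own level? For this saddle point the calculation finds a barrier of 26.9 kcal/mol in electronic energy above the reactant at its lowest located minimum at B3LYP-D3(BJ)/def2-SVP in the gas phase.

That leaves three questions open. What do the other levels give for the same saddle point, what do all the levels give for the two sides of the reaction, and how far does each barrier stand from the one just named?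

Take the barriers, level by level. The single point on the saddle point and the reactant returns a barrier of 24.3 kcal/mol in electronic energy above the reactant at its lowest located minimum at B3LYP/def2-SVP//B3LYP-D3(BJ)/def2-SVP in the gas phase. Beside it stands a barrier of 28.8 kcal/mol in electronic energy above the reactant at its lowest located minimum at PBE0-D3(BJ)/def2-SVP//B3LYP-D3(BJ)/def2-SVP in the gas phase. Two further levels carry one name with different basis sets: the first of them yields a barrier of 33.6 kcal/mol in electronic energy above the reactant at its lowest located minimum at M06-2X/6-311+G(d,p)//B3LYP-D3(BJ)/def2-SVP in the gas phase. The second yields a barrier of 37.9 kcal/mol in electronic energy above the reactant at its lowest located minimum at M06-2X/def2-TZVP//B3LYP-D3(BJ)/def2-SVP in the gas phase.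

What lies between the reactant and the two separate products? The geometry's own level has a 17.7 kcal/mol reaction energy in electronic energy between the separate, relaxed molecules of the two sides at B3LYP-D3(BJ)/def2-SVP in the gas phase. In the order used for the barriers, then come a 6.6 kcal/mol reaction energy in electronic energy between the separate, relaxed molecules of the two sides at B3LYP/def2-SVP//B3LYP-D3(BJ)/def2-SVP in the gas phase and a 21.2 kcal/mol reaction energy in electronic energy between the separate, relaxed molecules of the two sides at PBE0-D3(BJ)/def2-SVP//B3LYP-D3(BJ)/def2-SVP in the gas phase. The remaining two levels give a 15.5 kcal/mol reaction energy in electronic energy between the separate, relaxed molecules of the two sides at M06-2X/6-311+G(d,p)//B3LYP-D3(BJ)/def2-SVP in the gas phase and a 21.4 kcal/mol reaction energy in electronic energy between the separate, relaxed molecules of the two sides at M06-2X/def2-TZVP//B3LYP-D3(BJ)/def2-SVP in the gas phase.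

How far, then, does each barrier stand from the reference? The dispersion term comes up for the opening pair of levels: at B3LYP-D3(BJ)/def2-SVP, in electronic energy, the D3(BJ) dispersion term raises the barrier, counted from the reactant at its lowest located minimum, by 2.6 kcal/mol. Then, for the next level, with B3LYP-D3(BJ)/def2-SVP as the reference, PBE0-D3(BJ)/def2-SVP//B3LYP-D3(BJ)/def2-SVP gives a barrier, counted from the reactant at its lowest located minimum, that is 1.9 kcal/mol higher, in electronic energy in the gas phase. For the first of the two basis sets, with B3LYP-D3(BJ)/def2-SVP as the reference, M06-2X/6-311+G(d,p)//B3LYP-D3(BJ)/def2-SVP gives a barrier, counted from the reactant at its lowest located minimum, that is 6.7 kcal/mol higher, in electronic energy in the gas phase. For the second, with B3LYP-D3(BJ)/def2-SVP as the reference, M06-2X/def2-TZVP//B3LYP-D3(BJ)/def2-SVP gives a barrier, counted from the reactant at its lowest located minimum, that is 11.0 kcal/mol higher, in electronic energy in the gas phase.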